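What sits on the reacting atoms? The step as drawn is `C1CC([C:4]([CH:7]=[C:5]=[O:2])=[O:9])C1.C[C:6]#[C:1]C>>C[c:6]1[o:9][c:4](C2CCC2)[cH:7][c:5](=[O:2])[c:1]1C`. In `[O:2]=[C:5]=[CH:7][C:4](=[O:9])C1CCC1` the ketene carbon C5 carries O2 and is bonded to C7, which holds one hydrogen. C4 is bonded to C7, carries O9 as its carbonyl oxygen and bears the cyclobutyl ring. In `C[C:6]#[C:1]C` the alkyne carbons C1 and C6 each bear one methyl group.

Which bonds must form? Two bonds form, C5-C1 and O9-C6. The product `Cc1oc(C2CCC2)cc(=O)c1C` holds a six-membered ring. The step drawn here, read from left to right, is a [4+2] cycloaddition of an alpha-oxoketene with an alkyne to a 4H-pyran-4-one.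

What might one foresee from these structures alone? The forecaster reasoned that the cumulated double bond would give a low-lying empty orbital. It judged the alkyne a tolerable partner that was only weakly polarized. It assumed that the two identical methyl groups would cause no regiochemical mismatch. The forecaster concluded that the ketene should be a reactive partner. The forecaster reasoned that the alkyne triple bond, the ketene carbon-carbon double bond and a carbonyl double bond would be traded for two new bonds and a pyranone ring. It expected that ring to add further stabilization. It concluded that the step should run downhill.

How high is the climb? The level is ωB97M-V/def2-TZVP//B3LYP-D3(BJ)/def2-SVP in the gas phase and the energies are given in electronic energy, unless something else is named; a barrier is counted from the separated molecules. The calculation places the saddle point at a barrier in electronic energy above the separated molecules at ωB97M-V/def2-TZVP//B3LYP-D3(BJ)/def2-SVP in the gas phase that comes to 21.2 kcal/mol. On the height of that saddle point, the blind forecast of 22.0 kcal/mol for the barrier in electronic energy above the separated molecules at ωB97M-V/def2-TZVP//B3LYP-D3(BJ)/def2-SVP in the gas phase came out 0.8 kcal/mol too high, which counts as a hit.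

What happens to this number in other kinds of energy? The zero-point correction leads to a barrier in electronic energy with zero-point energy above the separated molecules at ωB97M-V/def2-TZVP//B3LYP-D3(BJ)/def2-SVP in the gas phase that comes to 22.5 kcal/mol. The next kind brings a barrier in enthalpy above the separated molecules at ωB97M-V/def2-TZVP//B3LYP-D3(BJ)/def2-SVP in the gas phase that comes to 21.8 kcal/mol.

The free energy of activation is the difference in Gibbs free energy between the saddle point and the separated molecules in their standard state. The harmonic treatment yields a barrier in free energy (harmonic, 1 atm) above the separated molecules at ωB97M-V/def2-TZVP//B3LYP-D3(BJ)/def2-SVP in the gas phase that comes to 35.8 kcal/mol. Treating the low modes separately yields a barrier in free energy (low modes after Grimme, 1 atm) above the separated molecules at ωB97M-V/def2-TZVP//B3LYP-D3(BJ)/def2-SVP in the gas phase that comes to 35.5 kcal/mol. Moving the standard state brings a barrier in free energy (harmonic, 1 M) above the separated molecules at ωB97M-V/def2-TZVP//B3LYP-D3(BJ)/def2-SVP in the gas phase that comes to 34.0 kcal/mol. With the low modes treated separately, that change of standard state brings a barrier in free energy (low modes after Grimme, 1 M) above the separated molecules at ωB97M-V/def2-TZVP//B3LYP-D3(BJ)/def2-SVP in the gas phase that comes to 33.6 kcal/mol. Going from electronic energy to free energy (harmonic, 1 atm) at B3LYP-D3(BJ)/def2-SVP in the gas phase raises the barrier, counted from the separated molecules, by 14.6 kcal/mol.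

What do other levels make of the same geometries? The barrier in electronic energy above the separated molecules in the gas phase, always with the saddle point and the minima on both sides as optimised at B3LYP-D3(BJ)/def2-SVP, comes to 13.5 kcal/mol at B3LYP-D3(BJ)/def2-SVP, 12.4 kcal/mol at B3LYP-D3(BJ)/6-31G(d), 21.2 kcal/mol at M06-2X/6-311+G(d,p), 20.8 kcal/mol at ωB97X-D/6-311+G(d,p) and 21.2 kcal/mol at ωB97M-V/def2-TZVP. Three shifts set these against the level of the geometry. In electronic energy in the gas phase, the change from B3LYP-D3(BJ)/def2-SVP to B3LYP-D3(BJ)/6-31G(d)//B3LYP-D3(BJ)/def2-SVP lowers the barrier, counted from the separated molecules, by 1.1 kcal/mol. In electronic energy in the gas phase, the change from B3LYP-D3(BJ)/def2-SVP to M06-2X/6-311+G(d,p)//B3LYP-D3(BJ)/def2-SVP raises the barrier, counted from the separated molecules, by 7.7 kcal/mol. In electronic energy in the gas phase, the change from B3LYP-D3(BJ)/def2-SVP to ωB97X-D/6-311+G(d,p)//B3LYP-D3(BJ)/def2-SVP raises the barrier, counted from the separated molecules, by 7.3 kcal/mol.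

Where does the step lead? The path closes with a reaction energy of -51.1 kcal/mol in electronic energy between the minima at the two ends of the path at ωB97M-V/def2-TZVP//B3LYP-D3(BJ)/def2-SVP in the gas phase. It also carries a reaction energy of -54.5 kcal/mol in electronic energy between the minima at the two ends of the path at B3LYP-D3(BJ)/def2-SVP in the gas phase. The step ends with a reaction energy of -56.5 kcal/mol in electronic energy between the separate, relaxed molecules of the two sides at ωB97M-V/def2-TZVP//B3LYP-D3(BJ)/def2-SVP in the gas phase. The blind forecast of -55.0 kcal/mol for the reaction energy in electronic energy between the separate, relaxed molecules of the two sides at ωB97M-V/def2-TZVP//B3LYP-D3(BJ)/def2-SVP in the gas phase came out 1.5 kcal/mol too high, which counts as a hit.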